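Let us put on the board what the forecaster had and what it lacked. It had the two drawn structures, `[H]/N=[CH:6]\[CH:5](C)[C:4]#[CH:1]` and `[H]/N=C\C=C=CC`, the list of bonds that change, the method and the medium. It had no energy, no distance and no bond order from any calculation.

We read the structures ourselves. C6 is the imine carbon, and in the reactant it is joined to C5, the carbon that also carries the methyl group and the alkyne. C4 and C1 are the two alkyne carbons, C1 being the terminal one. In the product C6 is joined to C1, and C5, C4 and C1 make up an allene. So C6-C5 breaks and C6-C1 forms. C5-C4 rises to a double bond, and C1-C4 drops to a double bond. Nitrogen and the hydrogens keep their partners. The reacting atoms C6, C5, C4 and C1 form a ring of four atoms at the transition state.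

Now the reasoning from the structures alone. The forecaster reasoned that the migrating carbon would have to stay partly bonded to both ends of the three-carbon frame while the alkyne reorganises. It expected a shift of this kind to be costly. The forecaster thought that the imine group could spread out some electron deficiency on the migrating carbon, and that the methyl group could steady whatever character develops at C5. It judged that neither group would be enough to open an easier ionic or radical route, so it expected a barrier in the range it took as usual for shifts of unsaturated carbon groups. The forecaster assumed that reactant and product would lie close in energy. From that it inferred that the migrating carbon should stand roughly equidistant from C5 and C1, and that the transition state should be central.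

We turn to the calculation and begin with geometry. The bond that has to go starts with a C6-C5 distance of 1.53 Å at the reactant end of the path, and the optimised saddle point has a C6-C5 distance of 2.14 Å at the transition state. On this length, the forecast of 2.10 Å for C6-C5 is 0.04 Å shorter than the calculated value and counts as a hit. For the bond that is made, the same structure shows a C6-C1 distance of 2.11 Å, and the path ends with a C6-C1 distance of 1.49 Å at the product end of the path. The blind forecast of 2.15 Å for C6-C1 at the transition state is 0.04 Å longer than the calculated value and counts as a hit.

Distances are one way of asking how far the bonds have come; bond orders are another. A word on definitions: bond orders are Wiberg bond orders in the IAO basis and charges are IAO charges, at B3LYP-D3(BJ)/def2-SVP. At the saddle point we find a bond order of 0.33 for C6-C5 at the transition state and a bond order of 0.32 for C6-C1. Along the frame there is a bond order of 1.29 for C5-C4 and a bond order of 2.24 for C1-C4. Expressed as progress, C6-C5 stands at 68% of its change in bond order, and C6-C1 stands at 29% of its change in bond order. Further, on average the two forming and breaking bonds stand at 48% of their change in bond order. As to where on the path the saddle point lies, the blind forecast that the transition state would be central holds: this is a central transition state.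

What remains is the height of the climb. Our convention comes before any energy: unless something else is named, an energy here is an electronic energy at M06-2X/def2-TZVP on geometries from B3LYP-D3(BJ)/def2-SVP in the gas phase, and a barrier is counted from the minimum at the reactant end of the path. The two ends of the path are linked by a reaction energy in electronic energy between the minima at the two ends of the path at M06-2X/def2-TZVP//B3LYP-D3(BJ)/def2-SVP in the gas phase that comes to -5.5 kcal/mol. At this level the product lies further below the reactant than the forecaster assumed when it put the two close in energy. Between them the computed profile has a 73.5 kcal/mol barrier in electronic energy above the minimum at the reactant end of the path at M06-2X/def2-TZVP//B3LYP-D3(BJ)/def2-SVP in the gas phase. Concerning that height, the blind forecast of 52.0 kcal/mol for the barrier in electronic energy above the minimum at the reactant end of the path at M06-2X/def2-TZVP//B3LYP-D3(BJ)/def2-SVP in the gas phase lies 21.5 kcal/mol under the calculated value.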